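The question is how far along its path the saddle point of this step lies, how that position goes with the reaction energy, and where this step stands among the steps of its class.

The reaction as drawn is `COC[N:7]=[N+:9]=[N-:6].COB(OC)[C:4]#[CH:2]>>COC[n:7]1[n:9][n:6][cH:2][c:4]1B(OC)OC`.

Read off the structures, the azide carries a methoxymethyl group on N7: a methylene carbon is bonded to N7 and to an oxygen, and that oxygen carries a methyl group. N7 is the azide nitrogen bonded to carbon, N9 is the central nitrogen with the formal positive charge, and N6 is the terminal nitrogen with the formal negative charge. Neither N9 nor N6 bears a substituent. In the alkyne, C4 is bonded to boron, and the boron carries two methoxy groups, each joined through its oxygen. C2 is the terminal alkyne carbon and carries one hydrogen.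

As drawn, from left to right, this step is a 1,3-dipolar cycloaddition of an azide to an alkyne.

Two bonds form, N7-C4 and N6-C2. N7-C4 joins the azide nitrogen that bears the methoxymethyl group to the alkyne carbon that bears the boron. N6-C2 joins the bare terminal nitrogen to the alkyne carbon that bears the hydrogen. N7-C4 therefore has a substituent at both of its ends, while N6-C2 has a hydrogen on its carbon end and nothing on its nitrogen end. The connections N9-N6 and C4-C2 remain in the product. N9-N6 is drawn as a double bond in the azide and as a ring bond in the product, and C4-C2 is drawn as a triple bond in the alkyne and as a ring bond in the product. Every atom of the azide and of the alkyne is found again in the product, which as drawn has a five-membered ring of three nitrogens and two carbons and carries no formal charges. Walking round that ring gives N7, N9, N6, C2, C4 and back to N7. N7 keeps its methoxymethyl group, C4 keeps the boron with its two methoxy groups, and C2 keeps its hydrogen, so the two groups stand on neighbouring ring atoms.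

Counted from the complex of the two partners, the energies are electronic, at B3LYP-D3(BJ)/def2-SVP in the gas phase; how far a bond has come is measured by the share made of its change in Wiberg bond order from end to end of the path. 18.0 kcal/mol is the barrier, -60.0 kcal/mol the reaction energy. The saddle point has N7-C4 at 2.30 Å (bond order 0.24) and N6-C2 at 1.99 Å (bond order 0.40). On the mean the two forming bonds have come 24% of their way at the saddle point; the 145 steps of its class computed alike show a median of 22%, eight of ten between 21% and 24%: this step lies at the upper edge of that span, within a point of its end. Of these steps the half with a reaction energy of -66.6 kcal/mol or under has its saddle points at a median of 21%, the other half at 22%: within a point of each other: in this class the two halves do not part; this step is of the less downhill half. Over 87 classes computed alike the classes' saddle points lie at a median of 27% in the most downhill third of the classes, by their median reaction energies (-107.9 kcal/mol to -31.5 kcal/mol), of 39% in the middle third and of 51% in the third at the uphill end (-9.5 kcal/mol to +39.7 kcal/mol); this step's class, at -66.6 kcal/mol, stands in the first third; for related steps textbooks know this direction, the more downhill the earlier the saddle point, as the Hammond postulate. Within 2 points of the median of this step's class: there lie eight of ten or more of its steps, and so much a next step of the class has to allow for.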